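What a forecaster has in hand for this case is limited: the structures, the bonds that change, the level, the medium and the question put. No number of the calculation was in view, neither an energy nor a distance nor a charge. The reaction as drawn is `CC(C)(C)[C@H:4]([O:2][C:6](C)=[O:8])[CH2:7][N+](=O)[O-]>>C[C:6]([OH:8])=[O:2].CC(C)(C)/[CH:4]=[CH:7]/[N+](=O)[O-]`. As drawn, from left to right, this step is an ester pyrolysis (syn elimination of an acid from a carboxylic or carbonic ester).

The drawing can be read without any computation. C4 carries the tert-butyl group, one hydrogen and the ester oxygen O2. C7, its neighbour, carries the nitro group, H7 and a second hydrogen that stays on it. O2 is joined to the acetyl carbon C6, which also bears the carbonyl oxygen O8. Going from the left side to the right, H7-O8 forms, H7-C7 breaks and C4-O2 breaks. C7-C4 rises to a double bond. O2-C6 gains double-bond character, and C6-O8 drops to a single bond. Acetic acid leaves, and the nitro group ends up on a carbon-carbon double bond. The reacting atoms H7, C7, C4, O2, C6 and O8 form a ring of six atoms at the transition state.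

From this much the forecaster reasoned toward a barrier. It reasoned that the nitro group would acidify H7 and would stabilise negative charge on C7. The forecaster expected that activation to reduce the barrier of the step. For the geometry, the forecaster pictured H7 shared between C7 and O8. It reasoned that negative charge on C7 would let the proton lead, and it expected C4-O2 to be stretched to a lesser degree on that account. To the forecaster, the transition state would sit near the middle of the path, neither reactant-like nor product-like.

Turning to the calculation, energies are given in electronic energy at ωB97M-V/def2-TZVP//B3LYP-D3(BJ)/def2-SVP in the gas phase and a barrier is counted from the reactant at its lowest located minimum, unless something else is named. How high is the climb from the reactant to the saddle point? On the geometries optimised at B3LYP-D3(BJ)/def2-SVP, the saddle point's and those of the minima on both sides, the barrier in electronic energy above the reactant at its lowest located minimum in the gas phase comes to 36.7 kcal/mol at B3LYP-D3(BJ)/def2-SVP, 39.4 kcal/mol at B3LYP/6-31G(d), 40.2 kcal/mol at ωB97X-D/6-311+G(d,p), 40.5 kcal/mol at ωB97X-D/def2-TZVP and 40.2 kcal/mol at ωB97M-V/def2-TZVP. The blind forecast of 37.0 kcal/mol for the barrier in electronic energy above the reactant at its lowest located minimum at ωB97M-V/def2-TZVP//B3LYP-D3(BJ)/def2-SVP in the gas phase lies 3.2 kcal/mol under the calculated value. The overall balance of the step is a 16.6 kcal/mol reaction energy between the separate, relaxed molecules of the two sides, in electronic energy at ωB97M-V/def2-TZVP//B3LYP-D3(BJ)/def2-SVP in the gas phase. How much does a surrounding medium change the barrier? Going from the gas phase to the SMD (solvation model based on density) continuum model of acetonitrile at B3LYP-D3(BJ)/def2-SVP, in electronic energy, moves the barrier, counted from the reactant at its lowest located minimum, by 0.3 kcal/mol: the two values count as about the same. Going from the gas phase to the SMD (solvation model based on density) continuum model of toluene at B3LYP-D3(BJ)/def2-SVP, in electronic energy, moves the barrier, counted from the reactant at its lowest located minimum, by 0.1 kcal/mol: the two values count as about the same.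

The geometry comes next, beginning with the hydrogen on the move. The path starts from an H7-C7 distance of 1.09 Å at the reactant end of the path and reaches an H7-C7 distance of 1.52 Å at the transition state. The forecast of 1.38 Å for H7-C7 is 0.14 Å shorter than the calculated value. On the receiving side, the optimised saddle point has an H7-O8 distance of 1.12 Å, set against an H7-O8 distance of 0.97 Å at the product end of the path. The carbon-oxygen bond to the ester oxygen starts from a C4-O2 distance of 1.44 Å at the reactant end of the path and reaches a C4-O2 distance of 1.78 Å at the transition state. The forecast of 2.02 Å for C4-O2 is 0.24 Å longer than the calculated value. The four atoms H7, C7, C4 and O2 define an angle H7-C7-C4-O2 of -17° at the transition state. The stationary point at the top carries a single imaginary frequency of 828i cm-1. H7-C7 makes up 58% of the stretching of the three forming and breaking bonds in the imaginary mode, and H7-O8 makes up 37% of the stretching of the three forming and breaking bonds in the imaginary mode. C4-O2 makes up 6% of the stretching of the three forming and breaking bonds in the imaginary mode. Along the path the bonds change in one stage.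

A second account of the same bonds comes from the electrons, and here charges are IAO charges and bond orders are Wiberg bond orders in the IAO basis, at B3LYP-D3(BJ)/def2-SVP. The saddle point has an H7-O8 bond order of 0.53 at the transition state, an H7-C7 bond order of 0.30 and a C4-O2 bond order of 0.52. The bond order of C4-O2 at the transition state, 0.52, is larger than that of H7-C7, 0.30. The remaining ring bonds carry a C7-C4 bond order of 1.22 at the transition state, an O2-C6 bond order of 1.44 and a C6-O8 bond order of 1.37. The migrating atom appears as H7 with a charge of 0.18 e at the reactant end of the path and as H7 with a charge of 0.31 e at the transition state. The carbonyl oxygen pairs O8 with a charge of -0.46 e at the reactant end of the path with O8 with a charge of -0.42 e at the transition state.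

How far have the bonds come, measured between the two ends of the path? H7-O8 has made 64% of its change in bond order, H7-C7 has made 68% of its change in bond order and C4-O2 has made 43% of its change in bond order. H7-C7 and H7-O8 are about equally far along at the transition state, and at the transition state, C4-O2 is less advanced than H7-C7. The three forming and breaking bonds have made 58% of their change in bond order on average at the transition state. The blind forecast that the transition state would be central holds: this is a central transition state.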